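In `CC(=O)/[CH:1]=[N+:9](/C)[O-:3].C[C:8]#[C:6]C(F)F>>CC(=O)[C@@H:1]1[N:9](C)[O:3][C:8](C)=[C:6]1C(F)F`, the bonds to be made are C1-C6 and O3-C8, and the drawing shows none broken outright. The step drawn here, read from left to right, is a 1,3-dipolar cycloaddition of a nitrone to an alkyne. In the nitrone, C1 bears one hydrogen and an acetyl group and is double-bonded to N9. N9 has a formal positive charge and carries a methyl group and O3, which has a formal negative charge. In the alkyne, C8 and C6 are joined by a triple bond; C8 bears a methyl group and C6 a difluoromethyl group. C1 and O3 are the two nitrone atoms that take up the alkyne carbons: C1 bonds to C6, the carbon with the difluoromethyl group, and O3 bonds to C8, the carbon with the methyl group. C1-N9 drops to a single bond, and C6-C8 goes from a triple to a double bond. The product has a new ring of five atoms, running C1, N9, O3, C8, C6, and carries neither formal charge. C1 is now a saturated carbon. On geometries from B3LYP-D3(BJ)/def2-SVP throughout: electronic energies in the gas phase, with barriers from the complex of the two partners. 15.7 kcal/mol at B3LYP-D3(BJ)/def2-SVP, 16.4 kcal/mol at ωB97M-V/def2-TZVP: this step's barrier moves by +0.7 kcal/mol between the two. The moves of 55 steps computed alike in its class have the median +1.8 kcal/mol; between +0.7 kcal/mol and +3.2 kcal/mol fall eight of ten moves: this step lies at the lower edge of that span. The class's median added to the barrier at B3LYP-D3(BJ)/def2-SVP estimates the barrier at ωB97M-V/def2-TZVP for a next step computed alike, 1.4 kcal/mol being the allowance: in eight of ten cases or more a counted step stayed within the allowance. With no median added, this step's two barriers, 15.7 kcal/mol and 16.4 kcal/mol, are 0.7 kcal/mol apart; after the median is added the sum, 17.5 kcal/mol, stands 1.1 kcal/mol away, within the allowance; here the barrier at B3LYP-D3(BJ)/def2-SVP taken as it is lies nearer than the sum. None of the 55 steps counted is this step.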